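How far along its path does the saddle point of this step lie, and does the step go with the others of its class?

Begin at the reactant end of the path, before any bond has started to change. The reaction as drawn is `COC(=O)[C@:9]12[C@@H](CC#N)C[C@H:4]([CH:7]=[CH:5]1)[O:6][C:2]2=O>>COC(=O)[C:9]1=[CH:5][CH:7]=[CH:4]C[C@@H]1CC#N.O=[C:2]=[O:6]`. As drawn, from left to right, this step is a retro-Diels-Alder loss of carbon dioxide from the bicyclic adduct of a 2-pyrone and an alkene.

Take the reactant on the left, `COC(=O)[C@@:9]12[CH:5]=[CH:7][C@@H:4](C[C@@H]1CC#N)[O:6][C:2]2=O`, one bridge at a time. It is a single molecule with two bridgehead carbons, C9 and C4, and three bridges of two atoms each run between them. One bridge is an alkene: C5 is bonded to C9, C7 is bonded to C4, and C5 and C7 share a double bond. A second bridge is a lactone: C9 is bonded to the carbonyl carbon C2, C2 is bonded to the ring oxygen O6, and O6 is bonded to C4. The third bridge is made of two unlabelled carbons, a methine next to C9 and a methylene next to C4. Any two bridges, with the bridgeheads, make a six-membered ring.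

Now look at what the reacting atoms bear. C9 is a quaternary carbon, and its fourth substituent is a methyl ester group. The methine next to C9 bears a cyanomethyl group, a methylene with the cyano group on it. C4, C5 and C7 each carry one hydrogen.

On the right stand two molecules. One is `COC(=O)[C:9]1=[CH:5][CH:7]=[CH:4]C[C@@H]1CC#N`, a six-membered ring of C9, C5, C7, C4, the methylene and the methine, with two double bonds in it. The methyl ester group is still on C9, and the cyanomethyl group is still on the methine. The other is `O=[C:2]=[O:6]`, carbon dioxide, which holds C2, O6 and the carbonyl oxygen of C2.

Compare the two sides bond by bond. Two bonds break, C9-C2 and C4-O6, one at each bridgehead, and the lactone bridge leaves as one molecule. C9-C5 rises to a double bond. C7-C4 rises to a double bond. C5-C7 drops to a single bond. O6-C2 rises to a double bond.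

How far a bond has come means the share that it has made of its change in Wiberg bond order between the path's two ends; energies are electronic, at B3LYP-D3(BJ)/def2-SVP, in the gas phase, counted from the minimum at the reactant end of the path. The step has a barrier of 28.3 kcal/mol and a reaction energy of -15.1 kcal/mol. The saddle point in numbers: C9-C2 1.83 Å (bond order 0.55) and C4-O6 2.14 Å (bond order 0.28). 54%: so far, on the mean, the two breaking bonds have come at the saddle point; over 246 steps of the class, computed alike, the median is 54%, and the middle eight tenths run from 53% to 55%: this step lies at that median. Up to a reaction energy of -9.5 kcal/mol, their median, these steps make up the more downhill half, with saddle points at a median of 54%; the other half at 54%: within a point of each other: in this class the two halves do not part; this step is of the more downhill half. Its class beside two others computed alike, in the order of their median reaction energies; each gives that median and the median of how far the bonds have come at the saddle points: 171 steps of the kind a 1,3-dipolar cycloaddition of a nitrile ylide to an alkene: -61.9 kcal/mol, 23%; this step's own class, 246 steps: -9.5 kcal/mol, 54%; 35 steps of the kind a 1,5-shift of an acyl group from oxygen to nitrogen: -6.4 kcal/mol, 37%. Of every 100 steps of this step's class 0 have the bond in C9-C2's place further along at the saddle point, 100 the one in C4-O6's place, and in 0 the two are level or no call can be made; in this step C4-O6 is the further along. Within one point of the median of this step's class: there lie eight of ten or more of its steps, and so much a next step of the class has to allow for. On the same geometries the more reliable ωB97M-V/def2-TZVP gives this step a barrier of 35.3 kcal/mol and a reaction energy of -10.5 kcal/mol. At ωB97M-V/def2-TZVP the median reaction energy for the 1,3-dipolar cycloaddition of a nitrile ylide to an alkene would be about -70 kcal/mol in place of -61.9 kcal/mol.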